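What can be trusted before any energy is named? Only the drawing: `[CH2:9]=[N+:2]=[N-:4].COc1ccc([C:7]#[CH:6])cc1>>COc1ccc([C:7]2=[CH:6][N:4]=[N:2][CH2:9]2)cc1`. C7 carries a benzene ring with a methoxy group in the para position, and C6 carries one hydrogen. C9 is a methylene end bonded to N2, and N4 is the terminal nitrogen, with nothing on it. Two bonds form, C9-C7 and N4-C6. C9-N2 drops to a single bond, and C7-C6, drawn triple on the left, is drawn double on the right. The drawn product has a ring of five atoms: C7, C6, N4, N2 and C9.

As drawn, from left to right, this step is a 1,3-dipolar cycloaddition of a diazo compound to an alkyne.

How high is the barrier of this step, and what exactly has to be specified before that question has one answer? Which quantity is being counted, and by which method? The conventions come first: here the level is ωB97M-V/def2-TZVP//B3LYP-D3(BJ)/def2-SVP in the gas phase, energies are told in electronic energy and a barrier is measured from the separated molecules, save where something else is named. On those terms the starting figure is a barrier of 18.6 kcal/mol at ωB97M-V/def2-TZVP//B3LYP-D3(BJ)/def2-SVP in the gas phase, in electronic energy, above the separated molecules.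

Does that figure survive the addition of vibrations? Zero-point energy brings a barrier of 20.0 kcal/mol at ωB97M-V/def2-TZVP//B3LYP-D3(BJ)/def2-SVP in the gas phase, in electronic energy with zero-point energy, above the separated molecules. The enthalpy of activation is the difference in enthalpy between the transition state and the reactants. The calculation has a barrier of 19.3 kcal/mol at ωB97M-V/def2-TZVP//B3LYP-D3(BJ)/def2-SVP in the gas phase, in enthalpy, above the separated molecules. What of free energy? Here the sceptic has two further things to ask: which standard state, and how the low modes are handled. The harmonic treatment yields a barrier of 30.4 kcal/mol at ωB97M-V/def2-TZVP//B3LYP-D3(BJ)/def2-SVP in the gas phase, in free energy (harmonic, 1 atm), above the separated molecules. A change of standard state yields a barrier of 28.5 kcal/mol at ωB97M-V/def2-TZVP//B3LYP-D3(BJ)/def2-SVP in the gas phase, in free energy (harmonic, 1 M), above the separated molecules. The low modes can be handled another way, which brings a barrier of 31.4 kcal/mol at ωB97M-V/def2-TZVP//B3LYP-D3(BJ)/def2-SVP in the gas phase, in free energy (low modes after Grimme, 1 atm), above the separated molecules. That treatment, with the standard state changed once again, brings a barrier of 29.6 kcal/mol at ωB97M-V/def2-TZVP//B3LYP-D3(BJ)/def2-SVP in the gas phase, in free energy (low modes after Grimme, 1 M), above the separated molecules.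

What happens if the method changes and the structures stay? On the geometries optimised at B3LYP-D3(BJ)/def2-SVP, the saddle point's and those of the minima on both sides, the barrier in electronic energy above the separated molecules in the gas phase comes to 15.6 kcal/mol at B3LYP-D3(BJ)/def2-SVP, 19.3 kcal/mol at B3LYP/6-31G(d), 17.6 kcal/mol at B3LYP-D3(BJ)/def2-TZVP and 18.6 kcal/mol at ωB97M-V/def2-TZVP. Taken one at a time, in electronic energy in the gas phase, the change from B3LYP-D3(BJ)/def2-SVP to B3LYP/6-31G(d)//B3LYP-D3(BJ)/def2-SVP raises the barrier, counted from the separated molecules, by 3.7 kcal/mol. Likewise, in electronic energy in the gas phase, the change from B3LYP-D3(BJ)/def2-SVP to B3LYP-D3(BJ)/def2-TZVP//B3LYP-D3(BJ)/def2-SVP raises the barrier, counted from the separated molecules, by 2.0 kcal/mol.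

Does a surrounding continuum alter the barrier? The barrier, counted from the separated molecules, moves by 1.0 kcal/mol on the way from the gas phase into a conductor-like polarizable continuum model of acetonitrile, at B3LYP-D3(BJ)/def2-SVP, in electronic energy: the two values count as about the same. Next, the barrier, counted from the separated molecules, moves by 0.0 kcal/mol on the way from the gas phase into the SMD (solvation model based on density) continuum model of acetonitrile, at B3LYP-D3(BJ)/def2-SVP, in electronic energy: the two values count as about the same. Then, the barrier, counted from the separated molecules, moves by 0.6 kcal/mol on the way from the gas phase into a conductor-like polarizable continuum model of toluene, at B3LYP-D3(BJ)/def2-SVP, in electronic energy: the two values count as about the same. Finally, the barrier, counted from the separated molecules, moves by 0.1 kcal/mol on the way from the gas phase into the SMD (solvation model based on density) continuum model of toluene, at B3LYP-D3(BJ)/def2-SVP, in electronic energy: the two values count as about the same.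

Where does the step lead? The path shows a -53.7 kcal/mol reaction energy at ωB97M-V/def2-TZVP//B3LYP-D3(BJ)/def2-SVP in the gas phase, in electronic energy, between the minima at the two ends of the path. It also shows a -51.5 kcal/mol reaction energy at B3LYP-D3(BJ)/def2-SVP in the gas phase, in electronic energy, between the minima at the two ends of the path.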